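Question: for the rearrangement `CCO[C@@H:9]([CH:1]=[CH2:7])[O:5][C:8]#[N:6]>>CCO/[CH:9]=[CH:1]/[CH2:7][N:6]=[C:8]=[O:5]`, how far does the barrier differ from one level of theory to another when the geometries are kept?

Start with the reactant as drawn, `CCO[C@@H:9]([CH:1]=[CH2:7])[O:5][C:8]#[N:6]`. C9 carries four different things: a hydrogen, an ethoxy group, the vinyl group made of C1 and C7, and the oxygen O5 of a cyanate group. O5 is joined to C8, and C8 holds N6 by a triple bond. C7 is the open methylene end of the vinyl group, and N6 is the open end of the cyanate group. In the product `CCO/[CH:9]=[CH:1]/[CH2:7][N:6]=[C:8]=[O:5]` the nitrogen sits on C7 and the oxygen has left C9. One bond forms, N6-C7, and one bond breaks, O5-C9. Along with them, C9-C1 rises to a double bond and C1-C7 drops to a single bond. C8-O5 rises to a double bond, while N6-C8 changes from triple to double as drawn. At the saddle point the reacting atoms C9, C1, C7, N6, C8 and O5 form a ring of six atoms.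

The saddle point and the minima on both sides were optimised at B3LYP-D3(BJ)/def2-SVP; each other level is a single point on those geometries. As a convention, unless something else is named, an energy here is an electronic energy at B3LYP-D3(BJ)/def2-SVP in the gas phase, and a barrier is counted from the reactant at its lowest located minimum.

What does a change of level do to the barrier of this step? Take the levels that share their name's first part with the geometry's own level to begin with. Set against B3LYP-D3(BJ)/def2-SVP, B3LYP-D3(BJ)/6-31G(d)//B3LYP-D3(BJ)/def2-SVP moves the barrier, counted from the reactant at its lowest located minimum, by 0.4 kcal/mol, which counts as about the same, both in electronic energy in the gas phase. Set against B3LYP-D3(BJ)/def2-SVP, B3LYP-D3(BJ)/def2-TZVP//B3LYP-D3(BJ)/def2-SVP lowers the barrier, counted from the reactant at its lowest located minimum, by 1.7 kcal/mol, both in electronic energy in the gas phase. Next the three remaining levels. Set against B3LYP-D3(BJ)/def2-SVP, M06-2X/6-31G(d)//B3LYP-D3(BJ)/def2-SVP raises the barrier, counted from the reactant at its lowest located minimum, by 8.4 kcal/mol, both in electronic energy in the gas phase. Set against B3LYP-D3(BJ)/def2-SVP, ωB97X-D/def2-SVP//B3LYP-D3(BJ)/def2-SVP raises the barrier, counted from the reactant at its lowest located minimum, by 5.8 kcal/mol, both in electronic energy in the gas phase. Set against B3LYP-D3(BJ)/def2-SVP, ωB97M-V/def2-TZVP//B3LYP-D3(BJ)/def2-SVP raises the barrier, counted from the reactant at its lowest located minimum, by 5.1 kcal/mol, both in electronic energy in the gas phase.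

How high, then, is the barrier at each of these levels? For this one saddle point, with the saddle point and the minima on both sides kept as optimised at B3LYP-D3(BJ)/def2-SVP, the barrier in electronic energy above the reactant at its lowest located minimum in the gas phase comes to 6.8 kcal/mol at B3LYP-D3(BJ)/def2-SVP, 6.4 kcal/mol at B3LYP-D3(BJ)/6-31G(d), 5.1 kcal/mol at B3LYP-D3(BJ)/def2-TZVP, 15.1 kcal/mol at M06-2X/6-31G(d), 11.9 kcal/mol at ωB97M-V/def2-TZVP and 12.5 kcal/mol at ωB97X-D/def2-SVP.

What of the energy of the whole step? The geometry's own level yields a reaction energy of -28.7 kcal/mol in electronic energy between the separate, relaxed molecules of the two sides at B3LYP-D3(BJ)/def2-SVP in the gas phase. The two single points named alike give a reaction energy of -25.2 kcal/mol in electronic energy between the separate, relaxed molecules of the two sides at B3LYP-D3(BJ)/6-31G(d)//B3LYP-D3(BJ)/def2-SVP in the gas phase and a reaction energy of -25.9 kcal/mol in electronic energy between the separate, relaxed molecules of the two sides at B3LYP-D3(BJ)/def2-TZVP//B3LYP-D3(BJ)/def2-SVP in the gas phase. Then comes a reaction energy of -22.4 kcal/mol in electronic energy between the separate, relaxed molecules of the two sides at M06-2X/6-31G(d)//B3LYP-D3(BJ)/def2-SVP in the gas phase. The remaining two levels give a reaction energy of -30.0 kcal/mol in electronic energy between the separate, relaxed molecules of the two sides at ωB97X-D/def2-SVP//B3LYP-D3(BJ)/def2-SVP in the gas phase and a reaction energy of -23.0 kcal/mol in electronic energy between the separate, relaxed molecules of the two sides at ωB97M-V/def2-TZVP//B3LYP-D3(BJ)/def2-SVP in the gas phase.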